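`C1CC(/[C:8]([CH3:9])=[CH:5]/[CH:1]=[O:6])C1`

H9-O6 is the bond to make and H9-C9 the bond to break in `C1CC(/[C:8]([CH3:9])=[CH:5]/[CH:1]=[O:6])C1>>C1CC([C:8](=[CH2:9])/[CH:5]=[CH:1]\[OH:6])C1`.

The step drawn here, read from left to right, is a [1,5] sigmatropic shift of hydrogen from a methyl group, cis to the carbonyl group, to the oxygen of an enone or enal, giving a dienol.

What is the reactant? It is an enal. C1 carries one hydrogen and a double bond to O6, and a single bond joins it to C5. C5 carries one hydrogen and a double bond to C8. C8 bears two further carbon substituents: the methyl carbon C9, which holds H9 and two other hydrogens, and a four-membered carbon ring, attached through one ring carbon.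

Where does H9 stand on each side? In the reactant it is bonded to C9, and O6 bears no hydrogen. In the product it is bonded to O6.

What else is new in the product? O6 is a hydroxyl oxygen on C1. C9 is a methylene end bearing two hydrogens, and C9-C8 rises to a double bond. C5-C1 rises to a double bond as well. C8-C5 drops to a single bond, and C1-O6 drops to a single bond.

Both barriers start from the reactant at its lowest located minimum; B3LYP-D3(BJ)/def2-SVP is the level of geometries, harmonic frequencies and energies alike; the gas is ideal, 1 atm, 298.15 K; in this class one molecule passes through the saddle point.

A Gibbs free energy of activation adds to the electronic barrier the changes in zero-point energy, thermal enthalpy and, times minus the temperature, entropy.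

The correction of -1.3 kcal/mol carries this step's electronic barrier, 28.0 kcal/mol, to the barrier in free energy, 26.7 kcal/mol.

Over 225 counted steps of the class: a median correction of -1.6 kcal/mol, -2.0 kcal/mol to -1.2 kcal/mol for four in five; this step's correction lies inside that range.

An estimate for a further step of the class: its electronic barrier with 1.6 kcal/mol taken off, give or take 0.4 kcal/mol; at least four counted steps in five bear that out.

28.0 kcal/mol less 1.6 kcal/mol leaves 26.4 kcal/mol; computed: 26.7 kcal/mol; the gap, 0.3 kcal/mol, lies inside the margin.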